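`COC(=O)c1ccc([C@@:6]2(C)[CH2:8][C:3](=O)[O:4]2)cc1`

Which bonds change in this step, what is its barrier, and what is to be allowed for on a next step of its class? On C6 of the four-membered ring in `COC(=O)c1ccc([C@@:6]2(C)[CH2:8][C:3](=O)[O:4]2)cc1>>COC(=O)c1ccc([C:6](C)=[O:4])cc1.O=[C:3]=[CH2:8]` sit a methyl group and a benzene ring, and that benzene ring carries a methyl ester group para to C6; next to C6 lie the ring oxygen O4 and the methylene carbon C8, which bears two hydrogens. The step drawn here, read from left to right, is a [2+2] cycloreversion of a beta-lactone to a ketene and a carbonyl compound.

The ring runs C6, C8, C3, O4 and back to C6. C3 is the carbonyl carbon of the lactone: it bears an exocyclic oxygen by a double bond and is bonded to both O4 and C8, so O4 is the oxygen of an ester linkage held inside the ring. C6 bears no hydrogen: its four bonds go to the methyl carbon, the benzene ring, C8 and O4, and it is the one stereocentre of the lactone as drawn. The benzene ring and its methyl ester group appear unchanged on both sides of the arrow.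

Two bonds of the ring break: C8-C6 and O4-C3. The other two ring bonds remain, and each rises to a double bond: C8-C3 and C6-O4. Two molecules stand on the right. In the ketone `COC(=O)c1ccc([C:6](C)=[O:4])cc1`, C6 bears O4 as a carbonyl oxygen beside the methyl group and the benzene ring, and this product has no stereocentre. In ketene, `[CH2:8]=[C:3]=O`, C3 bears its exocyclic oxygen and a double bond to C8, which keeps its two hydrogens.

Barriers from the reactant at its lowest located minimum, in electronic energy, in the gas phase, on geometries optimised at B3LYP-D3(BJ)/def2-SVP. The barrier of this step: 48.5 kcal/mol at B3LYP/def2-SVP; 47.6 kcal/mol at B3LYP-D3(BJ)/def2-SVP; the move, -0.9 kcal/mol. Eight of ten of the 161 steps of its class computed alike show a move between -1.1 kcal/mol and 0.0 kcal/mol, with a median of -0.6 kcal/mol: this step lies inside that span. The barrier at B3LYP/def2-SVP with the class's median added came within 0.6 kcal/mol of the barrier at B3LYP-D3(BJ)/def2-SVP in eight of ten or more of these steps: allow for as much on a next step of the class. This step's own sum, 47.9 kcal/mol, misses its barrier at B3LYP-D3(BJ)/def2-SVP by 0.3 kcal/mol: within the allowance. B3LYP-D3(BJ)/def2-SVP puts this step's barrier too low: on the same geometries ωB97M-V/def2-TZVP gives 54.7 kcal/mol.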